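Start at the reactant end, with two separate molecules on the page and every bond as drawn: `O=C(C(F)(F)F)[C:7]#[N+:3][S-:5].CC[C:4]#[C:8]C(=O)OC>>CC[c:4]1[s:5][n:3][c:7](C(=O)C(F)(F)F)[c:8]1C(=O)OC`.

One partner, `O=C([C:7]#[N+:3][S-:5])C(F)(F)F`, holds a chain of three atoms: C7, N3 and S5. C7 is triple-bonded to N3, N3 carries the formal plus charge, and S5 at the end of the chain carries the formal minus charge. The other substituent on C7 is a trifluoroacetyl group. The other partner, `CC[C:4]#[C:8]C(=O)OC`, is an alkyne with its triple bond between C4 and C8. C4 carries an ethyl group and C8 a methyl ester group.

The product as drawn holds a five-membered ring. That ring runs from S5 to N3, on to C7, C8 and C4, and back to S5. C7 and S5 are the two ends of the chain, and C4 and C8 are the two ends of the alkyne, so each end of the chain takes one alkyne carbon. Two bonds form: C7-C8 and S5-C4. N3 takes on no new partner. The drawing also settles which carbon goes where: the ester group on C8 stands beside the trifluoroacetyl group on C7, and the ethyl group on C4 stands next to S5. The two triple bonds, C7-N3 and C8-C4, end up as ring bonds.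

The step drawn here, read from left to right, is a 1,3-dipolar cycloaddition of a nitrile sulfide to an alkyne.

For the energies that come, barriers are counted from the complex of the two partners; unless something else is named they are given in electronic energy, in the gas phase, at B3LYP-D3(BJ)/def2-SVP. For the state of the bonds, by bond order is meant the Wiberg bond order in the IAO basis, by charge the IAO charge.

Where along the path does the top of the climb lie? The transition state comes at 19% of the stretch of the path in which the bonds change. Judged by how far the bond changes have come, the transition state is early.

Look at the two new bonds, C7-C8 and S5-C4, at that top. 19% into the stretch of the path in which the bonds change, the electronic energy at B3LYP-D3(BJ)/def2-SVP in the gas phase stands at 13.7 kcal/mol above the complex of the two partners; C7-C8 is 2.30 Å long (bond order 0.22), S5-C4 is 2.91 Å long (0.17).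

What does the climb cost? The calculation finds a barrier in electronic energy above the complex of the two partners at B3LYP-D3(BJ)/def2-SVP in the gas phase that comes to 13.7 kcal/mol. Beside it stands a barrier in electronic energy above the complex of the two partners at ωB97M-V/def2-TZVP//B3LYP-D3(BJ)/def2-SVP in the gas phase that comes to 13.8 kcal/mol.

Does the path stop at an intermediate anywhere between its two ends? The path has a single stage.

Now take C7-C8 and S5-C4 once more. 100% into the stretch of the path in which the bonds change, the electronic energy at B3LYP-D3(BJ)/def2-SVP in the gas phase stands at 58.7 kcal/mol below the complex of the two partners; C7-C8 is 1.47 Å long (bond order 1.16), S5-C4 is 1.82 Å long (1.12). The point at 100% of that stretch is not the path's end: its energy stands 16.3 kcal/mol above the minimum at the product end of the path. The step has a -75.0 kcal/mol reaction energy in electronic energy between the minima at the two ends of the path at B3LYP-D3(BJ)/def2-SVP in the gas phase. B3LYP-D3(BJ)/def2-SVP puts this step's reaction energy too high: on the same geometries ωB97M-V/def2-TZVP gives -88.4 kcal/mol.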